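Groups at the reacting atoms, straight from the drawing: `CC[n:2]1[n:9][c:4](-c2cc(F)cc(F)c2)[o:1][c:3]1=O>>CC[N-:2][N+:9]#[C:4]c1cc(F)cc(F)c1.O=[C:3]=[O:1]`. N2 carries an ethyl group, C4 carries a phenyl ring with two fluorine atoms, each meta to the ring carbon bonded to C4, and C3 carries an exocyclic carbonyl oxygen. The step drawn here, read from left to right, is a loss of carbon dioxide from a 1,3,4-oxadiazol-2(3H)-one to a nitrile imine.

The left side is one neutral molecule, built on a five-membered ring of two nitrogens, two carbons and one oxygen. The right side is two molecules: the open-chain nitrile imine `CC[N-][N+]#Cc1cc(F)cc(F)c1` and carbon dioxide `O=C=O`.

Two ring bonds break: C4-O1 and N2-C3. That cuts the ring into two fragments, one holding N2, N9 and C4, the other holding C3 and O1. No two atoms that are unbonded on the left are bonded on the right, so what is new on the product side is bond multiplicity between existing partners. C3-O1, drawn single in the ring, rises to a double bond. The two oxygens of carbon dioxide have different origins: O1 is the former ring oxygen, and the other is the carbonyl oxygen on C3. C4-N9, drawn double in the ring, is drawn triple in the nitrile imine. Formal charges appear in the chain: N2 is drawn with a negative charge and N9 with a positive one.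

Throughout this class one molecule becomes two; energies, geometries and harmonic frequencies alike come from B3LYP-D3(BJ)/def2-SVP, gas phase; the two reaction energies told here are taken between the separate, relaxed molecules of the two sides, as the product side's energy less the reactant side's; free energies are for ideal gases at 298.15 K, each species at 1 atm. The electronic reaction energy of this step, 50.1 kcal/mol, becomes 33.5 kcal/mol in free energy: the correction amounts to -16.6 kcal/mol. -13.9 kcal/mol is the entropy term by itself: splitting one molecule into two trades vibration for translation and rotation; zero-point energy and thermal enthalpy make up the other -2.7 kcal/mol of the correction. For the 8,144 computed steps of whatever class in which one molecule becomes two, the largest with 24 non-hydrogen atoms, the corrections centre on a median of -15.1 kcal/mol, with four in five between -17.1 kcal/mol and -13.3 kcal/mol; without a class to go by, the estimate is the electronic reaction energy less 15.1 kcal/mol, give or take 2.0 kcal/mol. The margin is too narrow for some kinds of splitting, though, which take off about 18 kcal/mol. -16.4 kcal/mol is the median correction of 111 counted steps of this one class; four in five of them lie from -16.9 kcal/mol to -15.7 kcal/mol; this step's own correction lies inside that range. With the class known, take 16.4 kcal/mol off a further step's electronic reaction energy to get the one in free energy, with a margin of 0.7 kcal/mol, that range's farthest reach from its median; the two margins come from how far the corrections scatter; the error of the level itself is in neither. The coarser rule, worked on this step, gives 35.0 kcal/mol where the calculation has 33.5 kcal/mol: 1.5 kcal/mol apart, inside the coarser rule's margin of 2.0 kcal/mol. With the class known, 50.1 kcal/mol less 16.4 kcal/mol comes to 33.7 kcal/mol, which leaves 0.2 kcal/mol to the computed 33.5 kcal/mol, inside the class's margin of 0.7 kcal/mol; on this step the class's rule is the closer of the two.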